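The bonds to be made and broken are read from the drawn reaction `CC(C)CC[CH2:9][c:4]1[n:5][o:7][c:2](=O)[o:3]1>>CC(C)CC[CH2:9][N:5]=[C:4]=[O:3].O=[C:2]=[O:7]`: C9-N5 is made, while C9-C4, N5-O7 and C2-O3 are broken. As drawn, from left to right, this step is a loss of carbon dioxide from a dioxazolone to an isocyanate (the Lossen type). The reactant `CC(C)CC[CH2:9][c:4]1[n:5][o:7][c:2](=O)[o:3]1` is a five-membered ring of two carbons, two oxygens and one nitrogen. Around it, C4 is joined to N5, N5 to O7, O7 to C2, C2 to O3, and O3 back to C4. C2 also carries a carbonyl oxygen outside the ring, and C4 carries the side chain through C9. C9 is a methylene carbon; beyond it lie two methylene groups and then a carbon with two methyl groups. The product side holds two molecules. In the isocyanate `CC(C)CC[CH2:9][N:5]=[C:4]=[O:3]`, the atoms run C9, N5, C4, O3 along a chain. C9 passes from C4 to N5, and N5 leaves O7. C4-O3 rises to a double bond in this molecule. The other product is carbon dioxide, `O=[C:2]=[O:7]`, in which C2 is doubly bonded to the former carbonyl oxygen, and O7-C2 rises to a double bond. One set of geometries, optimised at B3LYP-D3(BJ)/def2-SVP, serves both levels; by reaction energy is meant the difference between the separate, relaxed molecules of the two sides; all energies are electronic energies in the gas phase. For this step the calculation gives a reaction energy of -38.8 kcal/mol at B3LYP-D3(BJ)/def2-SVP and of -35.6 kcal/mol at ωB97M-V/def2-TZVP: the reaction energy shifts by +3.2 kcal/mol. Among the 256 steps counted for this class, the median shift is +3.1 kcal/mol, with eight of ten between +2.8 kcal/mol and +3.5 kcal/mol; among those counted, this step lies inside that span. Given a further step of the class, the estimate of the reaction energy at ωB97M-V/def2-TZVP is the value at B3LYP-D3(BJ)/def2-SVP plus 3.1 kcal/mol; the margin is 0.4 kcal/mol, as far as that span reaches from the median; the margin is on the shift between the two levels alone, not on how accurate either level is. Worked on this step, -38.8 kcal/mol plus 3.1 kcal/mol makes -35.7 kcal/mol, where ωB97M-V/def2-TZVP gives -35.6 kcal/mol, a gap of 0.1 kcal/mol, inside the margin.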